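In `C[C-:8]=[N+:7]=[CH2:9].N[CH:6]=O>>C/[CH:8]=[N:7]/[CH2:9][C:6](N)=O`, which bonds have to be made and broken, and how far does the barrier shift between two kinds of calculation?

C8-H6 and C9-C6 have to be made, and C6-H6 has to be broken. In this step a carbon-carbon bond forms, a carbon-hydrogen bond forms, a carbon-hydrogen bond breaks and a carbon-nitrogen double bond becomes a single bond; the steps of its class, steps that start from two molecules, taken from a public data set and computed anew, all share this pattern of bonds between the same elements. Membership goes by the changing bonds and by which of them share an atom, not by what else the molecules bear; the largest member has 9 non-hydrogen atoms.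

Start with the two molecules as drawn. One is built around a unit of three atoms, C8, N7 and C9, with N7 in the middle, doubly bonded to both neighbours and carrying a formal positive charge. C8 carries the formal negative charge and a methyl group, and it has no hydrogen of its own. C9 is a methylene end with two hydrogens. The other molecule is formamide: its carbon, C6, has a double bond to oxygen, an amino group and the hydrogen H6. In the step, H6 leaves C6 for C8, C6 joins C9, and C9-N7 drops to a single bond. The product is neutral. C8 now bears the former H6 beside its methyl group and is the carbon of an imine double bond to N7, and C9 is a methylene linking N7 to the amide carbon C6.

Both barriers are electronic energies in the gas phase, counted from the separated molecules, on geometries from B3LYP-D3(BJ)/def2-SVP. The barrier of this step: 25.4 kcal/mol at B3LYP/def2-SVP; 20.9 kcal/mol at B3LYP-D3(BJ)/def2-SVP; the move, -4.5 kcal/mol. Its class, 54 steps computed alike, has a median of -5.5 kcal/mol for that change, with eight of ten from -7.0 kcal/mol to -4.3 kcal/mol: this step lies inside that span. For a next step of this class computed alike, add the class's median to its barrier at B3LYP/def2-SVP and allow 1.5 kcal/mol either way for the barrier at B3LYP-D3(BJ)/def2-SVP: of the steps counted, eight of ten or more bear that out. Taken as it is, this step's barrier at B3LYP/def2-SVP misses the one at B3LYP-D3(BJ)/def2-SVP by 4.5 kcal/mol; the sum with the median, 19.9 kcal/mol, is 1.0 kcal/mol off, within the allowance. The 54 steps counted include this step.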